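Let us put the step on the board: `c1ccc([N+:2](=[CH2:6])[O-:5])cc1.C/[CH:7]=[CH:4]/C=O>>C[C@@H:7]1[CH2:6][N:2](c2ccccc2)[O:5][C@H:4]1C=O`.

The forecaster's first thought was that the unsubstituted carbon C6 would be the nucleophilic end of the dipole, but that is a mistake: in a nitrone the nucleophilic end is the oxygen, here O5.

The step drawn here, read from left to right, is a 1,3-dipolar cycloaddition of a nitrone to an alkene.

Partner A is `[CH2:6]=[N+:2]([O-:5])c1ccccc1`, which bears N2, O5 and C6, and partner B is `C/[CH:7]=[CH:4]/C=O`, which bears C4 and C7.

Let us read the drawing slowly. In partner A, N2 carries the phenyl ring and a formal positive charge, it is doubly bonded to the methylene end C6, and it is singly bonded to O5, which carries a formal negative charge. In partner B, a double bond joins C7 to C4, with the methyl group on C7 and the formyl group on C4. Two bonds form, C6-C7 and O5-C4, and they close a ring of five atoms: C7, C6, N2, O5 and C4. In the product, C6-N2 and C7-C4 are both drawn as single bonds.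

Now we come back to the forecaster's reasoning. The forecaster reasoned that the aldehyde group would polarise the double bond and make the remote carbon C7 the electrophilic end. The methyl group on C7 should blunt that electrophilicity slightly. Having mistaken C6 for the nucleophilic end, the forecaster expected C6-C7 to be the more advanced bond because C6 reaching for C7 would be the dominant interaction. It reasoned that O5-C4 would stay longer because O5 would be the less nucleophilic end (the same mistake, as O5 is the more nucleophilic one) and C4 would sit next to the aldehyde group. The forecaster judged that the barrier would reflect the unsubstituted C6 on one side and the methyl group on C7 on the other. The forecaster concluded that the transition state would be central, with the forming bonds still short of their product lengths and pyramidalization already under way.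

Now we turn to the optimised saddle point, and we begin at the carbon end. There the calculation has C6-C7 at 2.04 Å at the transition state. On this distance, the forecast of 2.15 Å for C6-C7 is 0.11 Å longer than the calculated value and counts as a hit. At the oxygen end the structure shows O5-C4 at 2.37 Å. The forecast of 2.35 Å for O5-C4 is 0.02 Å shorter than the calculated value and counts as a hit.

Where do the two contacts end up? The closed ring carries C6-C7 at 1.54 Å at the product end of the path and O5-C4 at 1.45 Å.

Energies come next, and we agree on one convention for them: unless the sentence names something else, read every energy as electronic energy at ωB97M-V/def2-TZVP on geometries from B3LYP-D3(BJ)/def2-SVP in the gas phase and every barrier as measured from the separated molecules.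

What does it cost to bring each molecule into its saddle-point shape? Partner A asks for 10.9 kcal/mol of electronic energy to distort partner A into its transition-state shape at B3LYP-D3(BJ)/def2-SVP in the gas phase. Partner B asks for 9.9 kcal/mol of electronic energy to distort partner B into its transition-state shape at B3LYP-D3(BJ)/def2-SVP in the gas phase. Once distorted, the two partners meet with an electronic interaction energy of -20.2 kcal/mol between the two distorted partners at the transition state at B3LYP-D3(BJ)/def2-SVP in the gas phase.

We can also write the frontier orbitals on the board, taking the two possible pairings in turn. The gap from the HOMO of partner B to the LUMO of partner A at B3LYP-D3(BJ)/def2-SVP, 5.4 eV, is larger than the gap from the HOMO of partner A to the LUMO of partner B at B3LYP-D3(BJ)/def2-SVP, 4.4 eV.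

How high is the saddle point itself? With the saddle point and the minima on both sides kept as optimised at B3LYP-D3(BJ)/def2-SVP, the barrier in electronic energy above the separated molecules in the gas phase comes to 9.8 kcal/mol at B3LYP/6-31G(d), 4.0 kcal/mol at M06-2X/6-31G(d) and 8.6 kcal/mol at ωB97M-V/def2-TZVP. The blind forecast of 15.5 kcal/mol for the barrier in electronic energy above the separated molecules at ωB97M-V/def2-TZVP//B3LYP-D3(BJ)/def2-SVP in the gas phase lies 6.9 kcal/mol over the calculated value.

Across the whole step we have a reaction energy of -33.6 kcal/mol between the separate, relaxed molecules of the two sides, in electronic energy at ωB97M-V/def2-TZVP//B3LYP-D3(BJ)/def2-SVP in the gas phase.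

One question remains on the board: how far has each bond come at the saddle point? Bond orders are Wiberg bond orders in the IAO basis and charges are IAO charges, at B3LYP-D3(BJ)/def2-SVP. The new bonds stand at a C6-C7 bond order of 0.46 at the transition state and an O5-C4 bond order of 0.21. In the old framework we find a C6-N2 bond order of 1.30, a C7-C4 bond order of 1.43 and an N2-O5 bond order of 1.27.

Let us convert the new bonds into progress. C6-C7 has covered 47% of the way to its product bond order, and O5-C4 has covered 22% of the way to its product bond order. On the sequence along the path, along the path the bonds change in one stage, and along the path O5-C4 lags behind C6-C7. The two forming bonds have made 34% of their change in bond order on average at the transition state. The blind forecast that the transition state would be central does not hold: the transition state is early. The path computed for this step runs through the endo saddle point.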